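`[CH2:2]=[NH+:6][CH2-:1].Cc1ccc(C[C:9]#[CH:3])cc1`

The ring in which the bonds change holds five atoms: C1, N6 and C2 from one partner, C3 and C9 from the other. The reaction as drawn is `[CH2:2]=[NH+:6][CH2-:1].Cc1ccc(C[C:9]#[CH:3])cc1>>Cc1ccc(C[C:9]2=[CH:3][CH2:2][NH:6][CH2:1]2)cc1`. The step drawn here, read from left to right, is a 1,3-dipolar cycloaddition of an azomethine ylide to an alkyne.

The three-atom partner, `[CH2:2]=[NH+:6][CH2-:1]`, has two carbons, C1 and C2, each a methylene end, joined through N6, which bears one hydrogen and a formal positive charge. C1 bears the formal negative charge, and C2 is drawn double-bonded to N6. The other partner, `[CH:3]#[C:9]Cc1ccc(C)cc1`, is a terminal alkyne: C3 is the end carbon and bears a hydrogen, while C9 is triple-bonded to C3 and carries a methylene group. That methylene group leads to a benzene ring with a methyl group at the para position. The labels say which pairing is drawn: C2 goes to C3, and C1 goes to C9. Two bonds form, C2-C3 and C1-C9. C2-N6 drops to a single bond. C3-C9 stands as a double bond in the drawn product. That product, `Cc1ccc(CC2=CCNC2)cc1`, has a five-membered ring with one nitrogen and one carbon-carbon double bond, and it carries neither formal charge. The methylene-linked benzene ring stays outside the new ring.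

From here on, unless something else is named, barriers are counted from the complex of the two partners and given in electronic energy, in the gas phase, at B3LYP-D3(BJ)/def2-SVP. Also, by bond order is meant the Wiberg bond order in the IAO basis, by charge the IAO charge. The path has a single stage.

The distances to watch are those between C2 and C3 and between C1 and C9. 1% of the way along the stretch of the path in which the bonds change, the electronic energy at B3LYP-D3(BJ)/def2-SVP in the gas phase lies 4.6 kcal/mol above the complex of the two partners; C2-C3 measures 2.89 Å (bond order 0.06), C1-C9 measures 2.87 Å (0.05).

Which place on the path does the transition state take? The transition state lies at 31% of the stretch of the path in which the bonds change.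

How high is that saddle point? The calculation gives a 7.4 kcal/mol barrier above the complex of the two partners, in electronic energy at B3LYP-D3(BJ)/def2-SVP in the gas phase. Beside it stands an 8.2 kcal/mol barrier above the complex of the two partners, in electronic energy at ωB97M-V/def2-TZVP//B3LYP-D3(BJ)/def2-SVP in the gas phase.

Is this transition state early or late? Early or late is judged here by the bond orders: on average the two forming bonds have come 20% of their way at the transition state (early under 40%, late over 60%), which makes it early; the place on the way, in per cent of the stretch, is a second measure.

The same two bonds, C2-C3 and C1-C9, are the ones to read at the next point. 99% of the way along the stretch of the path in which the bonds change, the electronic energy at B3LYP-D3(BJ)/def2-SVP in the gas phase lies 64.3 kcal/mol below the complex of the two partners; C2-C3 measures 1.65 Å (bond order 0.96), C1-C9 measures 1.60 Å (0.95). The path goes on beyond the point at 99% of that stretch: the energy there is still 11.0 kcal/mol above the minimum at the product end of the path. The step as a whole has a reaction energy that comes to -75.3 kcal/mol between the minima at the two ends of the path, in electronic energy at B3LYP-D3(BJ)/def2-SVP in the gas phase.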